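A phenyl ring is bonded directly to a pyridine ring, and the pyridine ring is joined through a carboxamide link to a pyrimidine ring: `[c:3]1([cH:1]ncnc1)[NH:4][C:8](=[O:5])[c:7]1[n:2]cc(cc1)-c1ccccc1`. C7, the pyridine carbon opposite the phenyl ring, stands beside the ring nitrogen N2 and bears the carbonyl carbon C8. C8 holds O5 by a double bond and is bonded to N4. N4 carries H4 and C3, a carbon of the pyrimidine ring, and neither nitrogen of that ring is bonded to C3.

What happens here is a rotation around the bond from carbon to nitrogen of an N-aryl amide. The moving part is C8-N4: at one end sit O5 and C7, at the other H4 and C3. The source of both geometries and energies is OrbMol v2, which is a neural network potential.

The drawing leaves several matters open. Which group on N4 faces O5 at each stage? How far does C8-N4 stretch during the turn? Does N4 keep its three bonds in one plane? What becomes of the contact between H4 and N2? Does the pyrimidine ring stay still? What does the step cost, and where does its end lie against its start?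

Begin with the turn itself. The side of O5 is held by C3 before the turn and by H4 after the turn. Before the turn the torsion angle O5-C8-N4-C3 is about 0°, at the transition state -64°, after the turn about -165°. The dihedral angle O5-C8-N4-H4 reads 70° in the transition structure, against about 180° before the turn and about 5° after the turn. At the transition state both groups on N4 lean toward O5, one on each face of the carbonyl plane.

The bond lengths come next. At the transition state C8-N4 stands at 1.44 Å; it is 1.36 Å before the turn and 1.37 Å after the turn. C8-O5 is 1.22 Å before the turn, 1.20 Å in the transition state and 1.22 Å after the turn. At the transition state C8-C7 comes to 1.50 Å; it is 1.51 Å before the turn and 1.50 Å after the turn.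

The angles at N4 complete the picture of that atom. The sum of the three bond angles at N4 goes from 360° before the turn to about 345° in the transition structure and to 359° after the turn. Only one of the two paths over the top was calculated.

Attention now moves to the rings on either side of the amide. Before the turn the distance H4···N2 is 2.1 Å, at the transition state 3.4 Å, after the turn 3.8 Å. N4-C3 turns as well on the way. The tilt about N4-C3, counted from flat, moves from about 0° through about 35° at the saddle to about 40°.

OrbMol v2 approximates ωB97M-V with def2-TZVPD. The energies follow on that footing. Gas-phase electronic energy is meant, measured from the starting form, except where stated. The turn demands a climb of 22.4 kcal/mol in electronic energy to the saddle point. The path started from a single starting conformer. The step ends 8.1 kcal/mol above its start in electronic energy. The end form then faces 14.3 kcal/mol in electronic energy for the reverse step. In free energy at 298 K the end lies at 7.5 kcal/mol against the start. The thermal count gives 21.0 kcal/mol as the free energy of activation at 298 K and one atmosphere (Grimme's treatment of low modes).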